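I begin with what the forecaster could see: the structures, the bonds that change, the level and the medium. It could see no number from the calculation. I stay with that view for now.

The step as drawn is `FC(F)(F)c1ccc([N:5]=[N+:4]=[N-:8])cc1.CC[C:9]#[C:7]C>>CC[c:9]1[n:5](-c2ccc(C(F)(F)F)cc2)[n:4][n:8][c:7]1C`. The step drawn here, read from left to right, is a 1,3-dipolar cycloaddition of an azide to an alkyne. Partner A is `[N-:8]=[N+:4]=[N:5]c1ccc(C(F)(F)F)cc1`, which bears N4, N5 and N8, and partner B is `C[C:7]#[C:9]CC`, which bears C7 and C9.

I read the atoms off the drawing. N5 carries the aryl ring. N4 is the middle nitrogen, and N8 is the end nitrogen. The aryl ring bears a trifluoromethyl group para to the azide. C9 carries an ethyl group, and C7 carries a methyl group. Two bonds form: N5-C9 and N8-C7. In the drawn product, N5, N4, N8, C7 and C9 make up a five-membered ring. No bond breaks outright.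

Now I follow the forecaster. The forecaster reasoned that the cost would lie in bending the azide and distorting the alkyne. It reasoned that the trifluoromethyl group would pull electron density from the azide and bring the barrier down a little. It reasoned that substituents on both alkyne carbons would make the approach cost more than at a terminal alkyne. It judged that these two effects would roughly offset. It expected a barrier in the range of uncatalysed additions of this kind.

The geometry came next. The forecaster expected the two forming bonds to have similar lengths. It reasoned that N8 would be the more electrophilic end of the azide. It reasoned that C7 would be the easier carbon to reach. It expected N8-C7 to be slightly shorter than N5-C9. The forecaster concluded that the distortion already present would make the transition state central.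

Now the calculation, one question at a time. I need an energy scale before anything else. The level is ωB97X-D/def2-TZVP//B3LYP-D3(BJ)/def2-SVP in the gas phase and the energies are given in electronic energy, unless something else is named; a barrier is counted from the complex of the two partners.

What sort of path is this? The path runs in one stage. The saddle point has a single imaginary frequency of 353i cm-1.

Which pairing of frontier orbitals sits closer? The gap from the HOMO of partner A to the LUMO of partner B at B3LYP-D3(BJ)/def2-SVP, 8.1 eV, is larger than the gap from the HOMO of partner B to the LUMO of partner A at B3LYP-D3(BJ)/def2-SVP, 5.1 eV.

Then I ask what it costs to bring both partners into shape. The electronic distortion energy of partner A at B3LYP-D3(BJ)/def2-SVP in the gas phase, 20.1 kcal/mol, is larger than that of partner B, 9.9 kcal/mol. Now I set that cost against the attraction between the partners. Here the calculation has an electronic interaction energy of -15.6 kcal/mol between the two distorted partners at the transition state at B3LYP-D3(BJ)/def2-SVP in the gas phase.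

Now the height I care about, counted from the complex. Keeping the structures of the saddle point and of the minima on both sides as B3LYP-D3(BJ)/def2-SVP gave them, the barrier in electronic energy above the complex of the two partners in the gas phase is 21.8 kcal/mol at B3LYP-D3(BJ)/def2-SVP, 24.6 kcal/mol at M06-2X/6-31G(d), 22.5 kcal/mol at PBE0-D3(BJ)/def2-TZVP, 25.6 kcal/mol at ωB97M-V/def2-TZVP and 27.6 kcal/mol at ωB97X-D/def2-TZVP. The blind forecast of 27.0 kcal/mol for the barrier in electronic energy above the complex of the two partners at ωB97X-D/def2-TZVP//B3LYP-D3(BJ)/def2-SVP in the gas phase came out 0.6 kcal/mol too low, which counts as a hit. Over the whole step I get a reaction energy in electronic energy between the minima at the two ends of the path at ωB97X-D/def2-TZVP//B3LYP-D3(BJ)/def2-SVP in the gas phase that comes to -62.6 kcal/mol.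

Now the geometry of the saddle point. I start with the bond at the aryl-bearing nitrogen. The optimised structure has N5-C9 at 2.31 Å at the transition state. The forecast of 2.30 Å for N5-C9 came out 0.01 Å too short, which counts as a hit. I move to the methyl-bearing carbon, where the calculation has N8-C7 at 2.08 Å. The forecast of 2.20 Å for N8-C7 came out 0.12 Å too long, which counts as a hit. For scale, I set beside these N5-C9 at 1.37 Å at the product end of the path and N8-C7 at 1.37 Å.

I look at the motion over the barrier. N5-C9 makes up 24% of the stretching of the two forming bonds in the imaginary mode, and N8-C7 makes up 76% of the stretching of the two forming bonds in the imaginary mode.

Bond orders and charges need a definition. Charges are IAO charges and bond orders are Wiberg bond orders in the IAO basis, at B3LYP-D3(BJ)/def2-SVP.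

I take the four atoms of the new bonds in turn. The aryl-bearing nitrogen shows N5 with a charge of -0.25 e at the reactant end of the path and then N5 with a charge of -0.20 e at the transition state. The end nitrogen shows N8 with a charge of -0.16 e at the reactant end of the path and then N8 with a charge of -0.14 e at the transition state. The ethyl-bearing carbon shows C9 with a charge of -0.07 e at the reactant end of the path and then C9 with a charge of -0.01 e at the transition state. The methyl-bearing carbon shows C7 with a charge of -0.07 e at the reactant end of the path and then C7 with a charge of -0.04 e at the transition state.

The two new bonds carry N5-C9 with a bond order of 0.23 and N8-C7 with a bond order of 0.33. The other three ring bonds carry N5-N4 with a bond order of 1.40, N4-N8 with a bond order of 2.09 and C9-C7 with a bond order of 2.45.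

How far have the two new bonds come? N5-C9 has made 19% of its change in bond order, and N8-C7 has made 25% of its change in bond order. On average the two forming bonds stand at 22% of their change in bond order. The blind forecast that the transition state would be central does not hold: the transition state is early.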